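What sits on the atoms that will react? The diene `FC(F)(F)/[CH:4]=[CH:2]/[CH:3]=[CH2:9]` carries a trifluoromethyl group on its terminal carbon C4, while its other terminus, C9, is a methylene end, and C2 and C3 lie between them. The aldehyde `FC[CH:7]=[O:5]` has a fluoromethyl group on its carbonyl carbon C7, and O5 is double-bonded to C7 and bears nothing else.

Which bonds can the two molecules make? Either end of the diene can meet either end of the carbonyl group, and two pairings result. In the ortho pairing C4-C7 and C9-O5 form: `FC(F)(F)/[CH:4]=[CH:2]/[CH:3]=[CH2:9].FC[CH:7]=[O:5]>>FC[C@H:7]1[C@H:4](C(F)(F)F)[CH:2]=[CH:3][CH2:9][O:5]1`. The carbons bearing the two groups are then neighbours in the ring. In the meta pairing C9-C7 and C4-O5 form: `FC(F)(F)/[CH:4]=[CH:2]/[CH:3]=[CH2:9].FC[CH:7]=[O:5]>>FC[C@@H:7]1[CH2:9][CH:3]=[CH:2][C@@H:4](C(F)(F)F)[O:5]1`. Here O5 lies between the carbons bearing the two groups. Either pairing closes a ring of six atoms. In both, C7-O5 drops to a single bond, C2-C3 rises to a double bond, and C4-C2 and C3-C9 drop to single bonds.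

Each pairing goes by two names, exo and endo, and the products differ in relative configuration. Exo ortho leads to `FC[C@@H]1OCC=C[C@H]1C(F)(F)F`, exo meta to `FC[C@@H]1CC=C[C@@H](C(F)(F)F)O1`, endo ortho to `FC[C@@H]1OCC=C[C@@H]1C(F)(F)F` and endo meta to `FC[C@@H]1CC=C[C@H](C(F)(F)F)O1`.

Which of the four paths should have the lowest barrier? The forecaster reasoned that the trifluoromethyl group would pull electron density out of the diene, most strongly at C4. The forecaster reasoned that C9 would keep the diene's donor character, that C9 would go to the electrophilic C7, and that O5 would reach for C4. The forecaster expected that both meta paths would lie below both ortho paths, and that the ortho pairing would also bring the two groups into direct contact. The forecaster judged that endo meta would lie below exo meta, with weak attractive contacts between the fluoromethyl group and the diene. The forecaster judged that exo ortho would lie below endo ortho, and that the two groups would touch on the endo ortho path.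

Here the level is ωB97M-V/def2-TZVP//B3LYP-D3(BJ)/def2-SVP in the gas phase, energies are told in electronic energy and a barrier is measured from the separated molecules, save where something else is named. The blind forecast that the barriers would rise in the order the endo meta path, the exo meta path, the exo ortho path and the endo ortho path does not hold: in rising order of the barrier in electronic energy above the separated molecules at ωB97M-V/def2-TZVP//B3LYP-D3(BJ)/def2-SVP in the gas phase: the endo ortho path, 23.6 kcal/mol, and the endo meta path, 24.1 kcal/mol, and the exo ortho path, 24.5 kcal/mol, about the same; the exo meta path, 26.0 kcal/mol.

What do the four transition states look like? In each of them the reacting atoms form a ring of six atoms. By bond order is meant the Wiberg bond order in the IAO basis, at B3LYP-D3(BJ)/def2-SVP.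

On the exo ortho path the optimised structure has C4-C7 at 2.17 Å and C9-O5 at 1.99 Å at the transition state of the exo ortho path. C4-C7 has covered 41% of the way to its product bond order, and C9-O5 has covered 39% of the way to its product bond order. At the transition state of the exo ortho path, C4-C7 and C9-O5 are about equally far along. The transition state of the exo ortho path is early.

The exo meta path makes the other pair of bonds, and its saddle point has C9-C7 at 2.05 Å and C4-O5 at 2.03 Å at the transition state of the exo meta path. C9-C7 has covered 46% of the way to its product bond order, and C4-O5 has covered 35% of the way to its product bond order. The transition state of the exo meta path is central.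

Endo ortho shares its bonds with exo ortho and comes with C4-C7 at 2.09 Å and C9-O5 at 1.98 Å at the transition state of the endo ortho path. C4-C7 has covered 44% of the way to its product bond order, and C9-O5 has covered 40% of the way to its product bond order. The transition state of the endo ortho path is central.

Endo meta, the partner of exo meta, shows C9-C7 at 2.03 Å and C4-O5 at 2.04 Å at the transition state of the endo meta path. C9-C7 has covered 47% of the way to its product bond order, and C4-O5 has covered 35% of the way to its product bond order. The transition state of the endo meta path is central.

Can the two endo paths be told apart by their barriers? The barrier in electronic energy above the separated molecules at ωB97M-V/def2-TZVP//B3LYP-D3(BJ)/def2-SVP in the gas phase of the endo meta path and that of the endo ortho path lie 0.5 kcal/mol apart, which counts as about the same, and the endo ortho path and the endo meta path lie too close to name a winner.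

What of the two ortho paths? The barrier in electronic energy above the separated molecules at ωB97M-V/def2-TZVP//B3LYP-D3(BJ)/def2-SVP in the gas phase of the endo ortho path and that of the exo ortho path lie 0.9 kcal/mol apart, which counts as about the same.

And exo meta? The barrier in electronic energy above the separated molecules at ωB97M-V/def2-TZVP//B3LYP-D3(BJ)/def2-SVP in the gas phase of the exo meta path lies 2.4 kcal/mol above that of the endo ortho path. The series as a whole shows a range of 2.4 kcal/mol between the lowest and the highest value of the barrier in electronic energy above the separated molecules at ωB97M-V/def2-TZVP//B3LYP-D3(BJ)/def2-SVP in the gas phase in the series.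

Last come the products at the end of each path. In rising order of the reaction energy in electronic energy between the separate, relaxed molecules of the two sides at ωB97M-V/def2-TZVP//B3LYP-D3(BJ)/def2-SVP in the gas phase: the exo meta path, -30.3 kcal/mol, and the exo ortho path, -29.8 kcal/mol, about the same; the endo ortho path, -28.4 kcal/mol, and the endo meta path, -28.2 kcal/mol, about the same.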